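`CC1(C)[CH:3]=[CH:2][CH:8]=[CH:6]1.C[C:9]#[C:5]C#N`

In the five-membered ring of the diene, C3 and C6 are both joined to the ring carbon that bears two methyl groups, while the alkyne carries a methyl group on C9 and a cyano group on C5. Read from left to right, the step is `CC1(C)[CH:3]=[CH:2][CH:8]=[CH:6]1.C[C:9]#[C:5]C#N>>CC1(C)[C@H:3]2[CH:2]=[CH:8][C@@H:6]1[C:5](C#N)=[C:9]2C`. As drawn, from left to right, this step is a Diels-Alder reaction with an alkyne as the dienophile. Two bonds form, C3-C9 and C6-C5, and the reacting atoms make up a ring of six atoms at the transition state. C2-C8 rises to a double bond, while C3-C2 and C8-C6 drop to single bonds and C5-C9 drops from a triple to a double bond.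

The forecaster reasoned that the ring kept C3 and C6 close together, so that the cyclic transition state would cost little to reach. It reasoned that the cyano group on C5 should speed the addition, and that the methyl group on C9 should work against this somewhat. The forecaster judged that converting two pi bonds into two sigma bonds would make the step exothermic. It expected this to exceed a typical alkene addition because the product would keep a conjugated double bond bearing the cyano group.

For the energies that follow, unless something else is named, barriers are counted from the separated molecules and given in electronic energy, in the gas phase, at ωB97M-V/def2-TZVP//B3LYP-D3(BJ)/def2-SVP. Starting from the bare electronic energy, the calculation gives a barrier of 21.1 kcal/mol at ωB97M-V/def2-TZVP//B3LYP-D3(BJ)/def2-SVP in the gas phase, in electronic energy, above the separated molecules. The blind forecast of 17.0 kcal/mol for the barrier in electronic energy above the separated molecules at ωB97M-V/def2-TZVP//B3LYP-D3(BJ)/def2-SVP in the gas phase lies 4.1 kcal/mol under the calculated value. Zero-point energy is the energy of vibration that every molecule keeps even in its lowest state. Including it yields a barrier of 22.2 kcal/mol at ωB97M-V/def2-TZVP//B3LYP-D3(BJ)/def2-SVP in the gas phase, in electronic energy with zero-point energy, above the separated molecules. The enthalpy term brings a barrier of 21.7 kcal/mol at ωB97M-V/def2-TZVP//B3LYP-D3(BJ)/def2-SVP in the gas phase, in enthalpy, above the separated molecules. Moving on to free energy, the harmonic treatment yields a barrier of 33.7 kcal/mol at ωB97M-V/def2-TZVP//B3LYP-D3(BJ)/def2-SVP in the gas phase, in free energy (harmonic, 1 atm), above the separated molecules. The treatment of low modes after Grimme brings a barrier of 34.1 kcal/mol at ωB97M-V/def2-TZVP//B3LYP-D3(BJ)/def2-SVP in the gas phase, in free energy (low modes after Grimme, 1 atm), above the separated molecules. The other standard state comes with a barrier of 32.2 kcal/mol at ωB97M-V/def2-TZVP//B3LYP-D3(BJ)/def2-SVP in the gas phase, in free energy (low modes after Grimme, 1 M), above the separated molecules.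

The saddle point can also be examined with other functionals on unchanged structures. On the geometries optimised at B3LYP-D3(BJ)/def2-SVP, the saddle point's and those of the minima on both sides, the barrier in electronic energy above the separated molecules in the gas phase comes to 16.2 kcal/mol at B3LYP-D3(BJ)/def2-SVP, 18.5 kcal/mol at M06-2X/6-31G(d), 13.6 kcal/mol at PBE0-D3(BJ)/def2-SVP, 15.9 kcal/mol at PBE0-D3(BJ)/def2-TZVP and 21.1 kcal/mol at ωB97M-V/def2-TZVP. Going from the gas phase to the SMD (solvation model based on density) continuum model of toluene at B3LYP-D3(BJ)/def2-SVP, in electronic energy, raises the barrier, counted from the separated molecules, by 1.4 kcal/mol.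

What remains is where the step leads. The path has a reaction energy of -34.3 kcal/mol at ωB97M-V/def2-TZVP//B3LYP-D3(BJ)/def2-SVP in the gas phase, in electronic energy, between the minima at the two ends of the path. The reaction has a reaction energy of -38.0 kcal/mol at ωB97M-V/def2-TZVP//B3LYP-D3(BJ)/def2-SVP in the gas phase, in electronic energy, between the separate, relaxed molecules of the two sides. The blind forecast of -45.0 kcal/mol for the reaction energy in electronic energy between the separate, relaxed molecules of the two sides at ωB97M-V/def2-TZVP//B3LYP-D3(BJ)/def2-SVP in the gas phase lies 7.0 kcal/mol under the calculated value.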